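`C[C:9](=[CH2:1])[C:6](F)=[CH2:7].c1coc([CH:2]=[O:4])n1`

When the fluoro group on C6 of a diene gives way to a methoxy group, what becomes of the barrier and of the two bonds that close the ring? The fluoro member is drawn as `C[C:9](=[CH2:1])[C:6](F)=[CH2:7].c1coc([CH:2]=[O:4])n1>>C[C:9]1=[C:6](F)[CH2:7][C@@H:2](c2ncco2)[O:4][CH2:1]1`. The methoxy member starts from the diene `CO[C:6]([C:9](C)=[CH2:1])=[CH2:7]` and the same aldehyde, `[O:4]=[CH:2]c1ncco1`. Both dienes carry a methyl group on C9. In each reaction C7-C2 and C1-O4 form, and a six-membered ring closes through C1, C9, C6, C7, C2 and O4. As drawn, C6-C9 rises to a double bond, while C7-C6, C9-C1 and C2-O4 each drop to a single bond. Neither new bond forms at C6: the group stands next to C7, an end of C7-C2, and two bonds away from C1, an end of C1-O4. How high is the barrier in each member? How long is each new bond at the transition state, and what charge sits on O4?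

Throughout, energies are given in electronic energy at ωB97M-V/def2-TZVP//B3LYP-D3(BJ)/def2-SVP in the gas phase and a barrier is counted from the separated molecules, unless something else is named. Each member's transition state is the exo one; the endo paths are not compared here. In the calculation, going from the fluoro member to the methoxy member lowers the barrier in electronic energy above the separated molecules at ωB97M-V/def2-TZVP//B3LYP-D3(BJ)/def2-SVP in the gas phase by 2.5 kcal/mol, from 24.1 kcal/mol to 21.6 kcal/mol.

For the transition states, by bond order is meant the Wiberg bond order in the IAO basis, by charge the IAO charge, at B3LYP-D3(BJ)/def2-SVP. On the path of each reaction, the transition state is central in both members. The group stands on C6, beside C7. The bond to inspect now is C7-C2. Here C7-C2 at the transition state of the methoxy member, 2.02 Å, is shorter than that bond at the transition state of the fluoro member, 2.16 Å. Then comes C1-O4, at the other end of the new ring, and there C1-O4 at the transition state of the methoxy member, 2.01 Å, is longer than that bond at the transition state of the fluoro member, 1.94 Å. Within the fluoro member, at the transition state of the fluoro member, C1-O4 and C7-C2 are about equally far along.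

The two products are `CC1=C(F)C[C@@H](c2ncco2)OC1` and `COC1=C(C)CO[C@H](c2ncco2)C1`. For the energy of the whole step, the reaction energy in electronic energy between the separate, relaxed molecules of the two sides at ωB97M-V/def2-TZVP//B3LYP-D3(BJ)/def2-SVP in the gas phase for the fluoro member, -28.5 kcal/mol, is lower than that for the methoxy member, -25.8 kcal/mol. A second pair of barriers comes from the same structures: the barrier in electronic energy above the separated molecules at B3LYP-D3(BJ)/def2-SVP in the gas phase for the methoxy member, 17.0 kcal/mol, is lower than that for the fluoro member, 18.4 kcal/mol.

Now the reacting atoms at the saddle point. Among the carbons, the two members are about the same in the charge on C7, the charge on C1 and the charge on C2, all at the transition state. On the oxygen, the charge on O4 at the transition state of the fluoro member, -0.41 e, is more positive than that at the transition state of the methoxy member, -0.46 e. Does the charge on O4 go along with the barrier in this pair?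

In this pair the lower barrier in electronic energy above the separated molecules at ωB97M-V/def2-TZVP//B3LYP-D3(BJ)/def2-SVP in the gas phase goes with the more negative charge on O4 at the transition state.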